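A: The forecaster reasoned from `C[c:10]1[n:4][n:9][c:5](-c2ccc(C(=O)Nc3ncc([S@@+]([O-])c4ccncc4)s3)cc2)[n:1][n:8]1.[CH2:2]=[CH:7]OC>>CO[C@@H:7]1[C@@:10]2(C)[N:4]=[N:9][C@:5](c3ccc(C(=O)Nc4ncc([S@@+]([O-])c5ccncc5)s4)cc3)([N:1]=[N:8]2)[CH2:2]1` that the electron-poor ring should take up the alkene of the methyl vinyl ether across C10 and C5. The forecaster was given the drawings, the changing bonds, the method and what was asked, and no number.

B: In kind, the step is a cycloaddition of an alkene to a tetrazine, as far as the bicycle that still holds nitrogen. Which alkene carbon did it pick as the attacking end?

A: The forecaster reasoned that the methoxy group would push electron density and the largest orbital coefficient onto the terminal carbon C2. C2 should then be the nucleophilic end, and positive charge should build at C7.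

B: And its partner on the ring?

A: It judged that C5 should be the partner of C2. The forecaster argued that the aryl ring with its para amide carbonyl would make C5 more electrophilic than C10, which was expected to carry a donating methyl group.

B: What did that mean for the bond at C10?

A: The forecaster expected the methyl group on C10 to weigh on that bond. It expected a clearly asynchronous transition state, with C5-C2 the shorter of the new bonds and C10-C7 the longer.

B: How did it reach a barrier from the structures?

A: The forecaster reasoned that an electronic barrier would omit the entropy cost of bringing two molecules together. It reasoned that dispersion attraction between the partners should lower the barrier further. It thought the ring would offer a low-lying acceptor orbital and the enol ether would be a good donor. The methyl group should deactivate the ring slightly, and the aryl group should activate it slightly. From these points the forecaster inferred one number for the barrier.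

B: What does the calculation say?

A: Behind energies and coordinates stands a neural network potential named OrbMol v2. The potential was trained to match ωB97M-V/def2-TZVPD. A small network trained on like steps at the potential's target DFT level corrected both geometries and energies. Gas-phase electronic energy is meant, measured from the isolated molecules. For this step the calculation yields a barrier of 15.1 kcal/mol. The blind forecast of 9.5 kcal/mol for the barrier ended up 5.6 kcal/mol too low. One initial conformer lies behind the barrier.

B: And the energy of the two sides?

A: This step carries a -16.9 kcal/mol reaction energy, between the isolated, relaxed molecules of the two sides.

B: What of the bonds inside the ring and the alkene?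

A: In the product N4-N9 and N1-N8 are drawn as double bonds and C2-C7 as a single bond. Charges and Wiberg bond orders were computed with GFN2-xTB. On the alkene side the saddle point has a bond order of 1.43 for C2-C7 at the saddle point. Around C5 the ring shows a bond order of 1.17 for N9-C5 and a bond order of 1.19 for C5-N1. Around C10 it shows a bond order of 1.24 for C10-N4 and a bond order of 1.25 for C10-N8. Between the nitrogens stand a bond order of 1.56 for N4-N9 and a bond order of 1.54 for N1-N8.

B: And the new bonds?

A: The saddle point gives them a bond order of 0.41 for C5-C2 and a bond order of 0.25 for C10-C7. As distances, the product has C5-C2 measuring 1.55 Å at the product end, and the transition state has C5-C2 of length 2.00 Å at the transition state. The forecast of 2.05 Å for C5-C2 lay 0.05 Å too long.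

B: And the bond at C10?

A: In the product the computation gives C10-C7 of length 1.56 Å in the path's last minimum, and the computed saddle point has C10-C7 of length 2.21 Å at the transition state. The guess of 2.42 Å for C10-C7 ended up 0.21 Å too long.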